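Student: How does the amide oxygen close onto the far carbon of this enol, and what does the climb look like along the way?

Let us start with what the drawing shows. The reactant is `N[C:5](=[O:9])[C:4](O)=[C:6](O)O`. C5 is a carbonyl carbon that carries an amino group and is double-bonded to O9. Next to it stands C4, which bears one hydroxyl group and is double-bonded to C6. C6 carries two hydroxyl groups. The product is `N[C:5]1=[C:4](O)[C:6](O)(O)[O:9]1`, a ring of four atoms made of C5, C4, C6 and O9. To get there, C6-O9 forms. C6-C4 drops to a single bond, C4-C5 rises to a double bond, and C5-O9 drops to a single bond. In the product C6 holds three oxygen atoms, two of them hydroxyl oxygens and the third O9 of the ring.

What would one expect from these structures alone? A forecaster reasoned that this is a cyclic shift of four electrons that has to twist the conjugated chain out of its flat arrangement. It thought that the small ring would be costly to build. It reasoned that the two hydroxyl groups should make C6 a poor partner for an incoming oxygen. It held that the amino group would strengthen the conjugation that has to be given up. On the barrier, the forecaster expected a high one. The forecaster judged that the product would sit well above the reactant, so the transition state should look like the product, with the ring largely made. The forecaster argued that the electrons reorganise in one cycle, so the path should pass a single saddle point with no resting place.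

Now we walk the path. Two conventions come beforehand: barriers are counted from the minimum at the reactant end of the path; unless something else is named they are given in electronic energy, in the gas phase, at B3LYP-D3(BJ)/def2-SVP. Also, bond orders are Wiberg bond orders in the IAO basis.

Look at the distance between C6 and O9 near the start of the stretch. The calculation gives that 4% into the stretch of the path in which the bonds change, the electronic energy at B3LYP-D3(BJ)/def2-SVP in the gas phase stands at 53.2 kcal/mol above the minimum at the reactant end of the path; C6-O9 is 2.35 Å long (bond order 0.08).

Where is the top? According to the calculation, the transition state lies at 52% of the stretch of the path in which the bonds change. The calculation gives a 59.3 kcal/mol barrier in electronic energy above the minimum at the reactant end of the path at B3LYP-D3(BJ)/def2-SVP in the gas phase. Beside it stands a 54.7 kcal/mol barrier in electronic energy above the minimum at the reactant end of the path at ωB97M-V/def2-TZVP//B3LYP-D3(BJ)/def2-SVP in the gas phase. On the height, the blind forecast of 45.0 kcal/mol for the barrier in electronic energy above the minimum at the reactant end of the path at B3LYP-D3(BJ)/def2-SVP in the gas phase came out 14.3 kcal/mol too low. On the place of the saddle point, the blind forecast that the transition state would be late does not hold: judged by how far the bond changes have come, the transition state is central.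

Keep your eye on the same pair of atoms at the product end of the stretch. The calculation finds that 99% into the stretch of the path in which the bonds change, the electronic energy at B3LYP-D3(BJ)/def2-SVP in the gas phase stands at 55.4 kcal/mol above the minimum at the reactant end of the path; C6-O9 is 1.59 Å long (bond order 0.70).

As to the form of the path, the blind forecast that the path would run in one stage holds: the path runs in one stage.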